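The reacting atoms of `C[C:3]1=[CH:11][CH2:6][C:1](C2CCCC2)=[CH:2][CH2:7]1>>C[c:3]1[cH:11][cH:6][c:1](C2CCCC2)[cH:2][cH:7]1.[H][H]` are the ring methylene carbons C6 and C7, and each stands next to a ring carbon with a substituent: C6 is bonded to C1, which bears the cyclopentyl group, and C7 is bonded to C3, which bears the methyl group. Their other ring neighbours, C11 on C6 and C2 on C7, each carry one hydrogen. As drawn, from left to right, this step is a loss of dihydrogen from a cyclohexa-1,4-diene to an arene. The reactant is a six-membered carbocycle whose two double bonds are C11-C3 and C2-C1, with C6 and C7 para to each other. Each of these two carbons carries two hydrogens, among them H6 on C6 and H7 on C7. Two bonds break, H6-C6 and C7-H7, and one forms, H6-H7. The dihydrogen holds one hydrogen from each methylene carbon. In the arene, C6 and C7 carry one hydrogen each. The ring bonds C6-C11, C6-C1, C3-C7 and C7-C2 gain double-bond character, and C11-C3 and C2-C1 become ring bonds of the arene, which has its methyl and cyclopentyl groups para to each other. A solvent model enters by single points alone, on the geometries optimised in the gas phase; each barrier stands above the reactant at its lowest located minimum; every barrier here is an electronic energy at B3LYP-D3(BJ)/def2-SVP. For this step a barrier of 46.5 kcal/mol in the gas phase stands beside one of 45.9 kcal/mol in a conductor-like polarizable continuum model of acetonitrile, and the shift is -0.6 kcal/mol. Across the 117 steps counted in this class, the barrier shifts by a median of -0.3 kcal/mol, in eight of ten steps by -0.5 kcal/mol to -0.1 kcal/mol; this step belongs to those counted and lies below that span. Turning to a further step of this class, the barrier in the gas phase less 0.3 kcal/mol serves as the estimate of the one in the conductor-like model of acetonitrile, the margin being 0.2 kcal/mol, the farthest that the span runs from its median; what the margin covers is the shift's spread among the counted steps, not a model's error; the margin of this class is larger than half of its median shift (0.2 kcal/mol against 0.3 kcal/mol): in eight of ten counted steps the barrier shifts the same way, by -0.5 kcal/mol at one end and -0.1 kcal/mol at the other. For the step at hand, 46.5 kcal/mol less 0.3 kcal/mol gives 46.2 kcal/mol; computed in the conductor-like model of acetonitrile, the barrier is 45.9 kcal/mol; the gap, 0.3 kcal/mol, lies outside the margin; without the 0.3 kcal/mol of the rule the gap is 0.6 kcal/mol.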